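`CS/[CH:5]=[CH:3]/[CH:1]=[CH2:8].c1coc(C[CH:6]=[O:7])n1`

Start with a ring of six atoms, C5, C3, C1, C8, O7 and C6, and keep your eye on it in this reaction: `CS/[CH:5]=[CH:3]/[CH:1]=[CH2:8].c1coc(C[CH:6]=[O:7])n1>>CS[C@@H:5]1[CH:3]=[CH:1][CH2:8][O:7][C@@H:6]1Cc1ncco1`. Trace it with your finger. Two bonds form, C5-C6 and C8-O7. Inside the ring, C6-O7 drops to a single bond, C5-C3 and C1-C8 drop to single bonds, and C3-C1 rises to a double bond.

Now compare a second reaction: `CS/[CH:5]=[CH:3]/[CH:1]=[CH2:8].c1coc(C[CH:6]=[O:7])c1>>CS[C@@H:5]1[CH:3]=[CH:1][CH2:8][O:7][C@@H:6]1Cc1ccco1`. What has changed? The diene `[CH2:8]=[CH:1]/[CH:3]=[CH:5]/SC` is common to both, with its methylthio group on C5. The change sits in the aldehyde. In `[O:7]=[CH:6]Cc1ncco1` an oxazol-2-yl ring hangs on the methylene next to C6, and in `O=CCc1ccco1` a 2-furyl ring hangs there. Both rings have five members and an oxygen beside the point of attachment. On the other side of that point, the oxazol-2-yl ring has a nitrogen and the 2-furyl ring a carbon.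

Where is that relative to the reacting atoms? C6 gains a bond. The methylene is bonded to C6 and changes none of its own bonds, and the varied ring stands on that methylene, one atom further out.

You now have three questions. What happens to the barrier? What do the two transition states look like? Where does each step end?

The setting, unless another is named: electronic energy, ωB97M-V/def2-TZVP//B3LYP-D3(BJ)/def2-SVP, the gas phase, with a barrier measured from the separated molecules. In the calculation, going from the 2-furyl member to the oxazol-2-yl member lowers the barrier in electronic energy above the separated molecules at ωB97M-V/def2-TZVP//B3LYP-D3(BJ)/def2-SVP in the gas phase by 2.4 kcal/mol, from 25.3 kcal/mol to 22.9 kcal/mol.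

On to the transition states. By bond order is meant the Wiberg bond order in the IAO basis, by charge the IAO charge, at B3LYP-D3(BJ)/def2-SVP. Where does each one stand on its path? The transition state is central in both members.

Take C5-C6 now, the new bond at the carbon that carries the methylene. How far has it come in each member? Then C8-O7, the new bond on the oxygen: how far has that one come? And how evenly do the two change, and what charges do you find on C5, C8, C6 and O7? The two members are about the same in the mean share of their change in bond order that the two forming bonds have made, the charge on C5, the charge on C8, the charge on C6, the charge on O7 and the synchronicity, all at the transition state.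

Next, the far end of the path. The products are the six-membered rings `CS[C@@H]1C=CCO[C@@H]1Cc1ncco1` and `CS[C@@H]1C=CCO[C@@H]1Cc1ccco1`. What separates them from their starting molecules? In the calculation, the reaction energy in electronic energy between the separate, relaxed molecules of the two sides at ωB97M-V/def2-TZVP//B3LYP-D3(BJ)/def2-SVP in the gas phase for the oxazol-2-yl member, -30.2 kcal/mol, is lower than that for the 2-furyl member, -28.6 kcal/mol.

One last look, at the level used for the geometries. What do the two barriers come to there? The barrier in electronic energy above the separated molecules at B3LYP-D3(BJ)/def2-SVP in the gas phase for the 2-furyl member, 19.9 kcal/mol, is higher than that for the oxazol-2-yl member, 16.7 kcal/mol.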